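The hydrocarbon partner is `C=[C:9](C)[CH3:6]`. Its central carbon C9 carries a double bond to a methylene end and two methyl groups, one of which is C6. The other partner is `C[NH:2][NH:5]O`, a chain in which N2 bears a methyl group and a hydrogen, and its neighbour N5 bears a hydroxyl group and the hydrogen H5.

Which bonds must change? The whole step is `C=[C:9](C)[CH3:6].C[NH:2][NH:5]O>>C=[C:9](C)[N@H+:2](C)[N-:5]O.[CH4:6]`. N2-C9 forms and C6-C9 breaks. N5-H5 breaks and H5-C6 forms, so that C6 leaves as methane. In the product `C=[C:9](C)[N@H+:2](C)[N-:5]O` the nitrogen N2 has four neighbours and a formal positive charge, and N5 next to it has a formal negative charge.

What would one expect from the structures alone? The forecaster reasoned that cutting a carbon-carbon single bond would be very costly, because the leaving methyl carbon could not stabilise the character it would take on while it moves. It thought that the methyl groups on C9 would make attack by N2 harder, and that N5 would keep a tight grip on H5. The forecaster judged that the charge-separated product would be a high-energy species with nothing around it to steady the charges. The barrier was therefore expected to lie beyond thermal reach. The forecaster inferred that the transition state should look like the product, so it should be late. For the sequence, it pictured that N2 would bond to C9 first, and that the carbon-carbon rupture and the transfer of H5 would come afterwards as a coupled pair. The path was expected to run in two stages through its single saddle point.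

Two conventions are needed before the path is walked. For the energies, energies are given in electronic energy at B3LYP-D3(BJ)/def2-SVP in the gas phase, unless something else is named, and a barrier is counted from the complex of the two partners. For the bonding, the bond orders are of Wiberg's kind, in the IAO basis and the charges are IAO charges.

How does the molecule stand in the middle of the stretch? The things to look at are the new bond at C9 and the methyl carbon that has to go. In the calculation, 49% into the stretch of the path in which the bonds change, the electronic energy at B3LYP-D3(BJ)/def2-SVP in the gas phase stands at 79.4 kcal/mol above the complex of the two partners; N2-C9 is 1.60 Å long (bond order 0.75), H5-C6 is 1.94 Å long (0.05), C6-C9 is 1.96 Å long (0.67), N5-H5 is 1.03 Å long (0.83).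

Where is the top? According to the path, the transition state lies at 68% of the stretch of the path in which the bonds change. Its position: the blind forecast that the transition state would be late does not hold: judged by how far the bond changes have come, the transition state is central.

How high is it? The path's own summit is a barrier of 84.3 kcal/mol in electronic energy above the complex of the two partners at B3LYP-D3(BJ)/def2-SVP in the gas phase. A single-point energy on the same geometry yields a barrier of 87.6 kcal/mol in electronic energy above the complex of the two partners at ωB97M-V/def2-TZVP//B3LYP-D3(BJ)/def2-SVP in the gas phase. On the height, the blind forecast of 75.0 kcal/mol for the barrier in electronic energy above the complex of the two partners at B3LYP-D3(BJ)/def2-SVP in the gas phase was 9.3 kcal/mol too low.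

What remains to be looked at beyond the summit is the hydrogen H5 between its two partners. There, 76% into the stretch of the path in which the bonds change, the electronic energy at B3LYP-D3(BJ)/def2-SVP in the gas phase stands at 83.0 kcal/mol above the complex of the two partners; N2-C9 is 1.52 Å long (bond order 0.87), H5-C6 is 1.55 Å long (0.37), C6-C9 is 2.40 Å long (0.20), N5-H5 is 1.20 Å long (0.54).

In what sequence do the four bonds change? At the carbon centre, along the path N2-C9 changes before C6-C9. For the methyl carbon, along the path H5-C6 lags behind C6-C9. For the hydrogen itself, along the path N5-H5 and H5-C6 change together. The blind forecast that N2-C9 would change before N5-H5 along the path holds: along the path N2-C9 changes before N5-H5.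

Does the path fall into separate parts? As to its shape, the forecast that the path would run in two stages does not hold: along the path the bonds change in one stage.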